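Notes to self on the closure `C/[CH:9]=[CH:5]\[C:8](N)=[C:2](N)N>>C[CH:9]1[C:2](N)(N)[C:8](N)=[CH:5]1`. Start with what sits where in the reactant `C/[CH:9]=[CH:5]\[C:8](N)=[C:2](N)N`. The four reacting carbons make a chain: C9, C5, C8, C2. C9 carries a methyl group and a hydrogen. C5 carries only a hydrogen. C8 carries one amino group. C2 is the end carbon with two amino groups. The chain is drawn with a double bond at either end and a single bond in the middle.

In the product `C[CH:9]1[C:2](N)(N)[C:8](N)=[CH:5]1` the two chain ends are joined, so a ring of four carbons results. C2-C9 forms. C2-C8 drops to a single bond. C8-C5 rises to a double bond. C5-C9 drops to a single bond. C2 ends up saturated and still holds its two amino groups; the amino group on C8 now sits on the ring double bond.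

What would one guess from the structures alone? The forecaster reasoned that the three amino groups feed electron density into the chain, and that the conjugation at C2 would be lost on closure. It reasoned that the small ring would add a further cost, so the step should be clearly uphill. The forecaster concluded that an uphill step should have a late transition state. On the height, the forecaster thought that the closure of such a chain would be costly. It thought the amino groups might ease the turning of the chain ends, but that this would not bring the cost down to an easy value. The forecaster argued that only one bond forms and that the turning and the bond making should go through a single saddle, so the path was expected to run in one stage.

Conventions before any number. For energies: unless something else is named, an energy here is an electronic energy at B3LYP-D3(BJ)/def2-SVP in the gas phase, and a barrier is counted from the minimum at the reactant end of the path. For bonding: by bond order is meant the Wiberg bond order in the IAO basis, by charge the IAO charge.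

Now along the path, watching the distance between the two chain ends. Where is the top, and how far apart are C2 and C9 there? The calculation gives the following at the top: 49% into the stretch of the path in which the bonds change, the electronic energy at B3LYP-D3(BJ)/def2-SVP in the gas phase stands at 44.6 kcal/mol above the minimum at the reactant end of the path; C2-C9 is 2.26 Å long (bond order 0.43). As for the location of the saddle, the transition state lies at 49% of the stretch of the path in which the bonds change. On that location: the blind forecast that the transition state would be late does not hold: judged by how far the bond changes have come, the transition state is central.

The climb comes out as a 44.6 kcal/mol barrier in electronic energy above the minimum at the reactant end of the path at B3LYP-D3(BJ)/def2-SVP in the gas phase. A single point on the same geometry gives a 46.3 kcal/mol barrier in electronic energy above the minimum at the reactant end of the path at ωB97M-V/def2-TZVP//B3LYP-D3(BJ)/def2-SVP in the gas phase. On the height: the blind forecast of 38.0 kcal/mol for the barrier in electronic energy above the minimum at the reactant end of the path at B3LYP-D3(BJ)/def2-SVP in the gas phase came out 6.6 kcal/mol too low.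

Next thing to look at is the new bond near the product end of the stretch, and how much energy is still stored in the molecule there. According to the calculation, 97% into the stretch of the path in which the bonds change, the electronic energy at B3LYP-D3(BJ)/def2-SVP in the gas phase stands at 23.6 kcal/mol above the minimum at the reactant end of the path; C2-C9 is 1.70 Å long (bond order 0.85).

Last question: does the bond reshuffle happen in one go or in pieces? On that, the blind forecast that the path would run in one stage holds: along the path the bonds change in one stage.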